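A: The structures as drawn are `CC(C)=CC(=O)O[C@H](COC(=O)CC(C)C)C[OH:5].CN(C)c1cc[n+:9]([C:2](C)=O)cc1.CC(=O)[O-:6]>>CC(C)=CC(=O)O[C@H](COC(=O)CC(C)C)C[O:5][C:2](C)=O.CC(=O)[OH:6].CN(C)c1cc[n:9]cc1`. The substrate carries a primary hydroxyl group, O5-H5, on one end of its three-carbon chain, and ester groups sit on the other two carbons. The acetyl dimethylaminopyridinium has its acetyl carbon C2 bonded to the ring nitrogen N9, which carries the positive charge. A dimethylamino group stands opposite N9 on the ring. The acetate brings the negative charge on O6.

B: What do the products tell us?

A: O5 bears the acetyl group, acetate has become acetic acid, and the ring nitrogen is neutral. O5-C2 forms and H5-O6 forms, while C2-N9 breaks and O5-H5 breaks. The drawing shows an acyl transfer from an acyl pyridinium ion to an alcohol, with a carboxylate taking the proton.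

B: What would somebody expect from the drawings alone?

A: The forecaster had the drawings, the bonds that change, the method and the questions, and no number. The forecaster pictured the reactants as a tightly bound ion pair. It expected part of that attraction to be given up at the transition state. The forecaster reasoned that the charges would stay paired at the saddle point. It expected the product side to lie strongly downhill because the charges would be neutralised. From these points the forecaster inferred its barrier.

B: And the proton and the leaving group?

A: The forecaster reasoned that acetate in the gas phase would be a strong base. It expected the proton to move far toward acetate as O5 developed alkoxide character. The forecaster pictured a tetrahedral-like C2 at the saddle point. It expected C2-N9 to be stretched there, with the leaving group beginning to depart.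

B: Now the calculation. How high is the climb?

A: The origin of both geometries and energies is OrbMol v2 (a neural network potential). The potential was built to copy ωB97M-V with def2-TZVPD. Electronic energies were corrected by a small network taught on related steps at the potential's target DFT level. The scale is gas-phase electronic energy, from the minimum on the reactant side; in that minimum the molecules form one complex. The calculation finds a barrier of 6.2 kcal/mol. The blind forecast of 10.0 kcal/mol for the barrier was 3.8 kcal/mol too high. The barrier is counted from a single conformer and arrangement of the partners, and a lower one is not ruled out.

B: And the step as a whole?

A: It carries an energy change of -16.5 kcal/mol from start to end of the path, where the products remain together as one complex.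

B: Where does the proton sit at the saddle point?

A: Wiberg bond orders come from GFN2-xTB. The reactant has an O5-H5 length of 1.00 Å in the path's first minimum. The saddle point has O5-H5 of length 1.15 Å in the transition structure and O5-H5 with a bond order of 0.46. On the acetate side stands H5-O6 with a bond order of 0.37. The product has H5-O6 measuring 0.98 Å in the path's last minimum. The optimised saddle point shows H5-O6 measuring 1.27 Å. The forecast of 1.10 Å for H5-O6 lay 0.17 Å too short.

B: What about the incoming oxygen at the acetyl carbon?

A: The saddle point shows O5-C2 at 2.02 Å at the saddle and O5-C2 with a bond order of 0.25. The product has O5-C2 of length 1.37 Å at the end of the path.

B: And the bond to the ring nitrogen?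

A: The reactant has C2-N9 measuring 1.47 Å at the reactant end. The saddle point has C2-N9 with a bond order of 0.84 in the transition structure and a C2-N9 distance of 1.52 Å in the transition state. The guess of 1.75 Å for C2-N9 lay 0.23 Å too long. The electronic energies include no zero-point energy, while a hydrogen moves in this step. The path ends with the pyridine off the carbon, and a shallow adduct in between cannot be ruled out at the reference level.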